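Read the groups at the reacting atoms straight off the drawing: `CO[c:8]1[cH:5][cH:3]o[cH:4]1.COC(=O)[CH:2]=[O:7]>>COC(=O)[C@H:2]1[C@@H:4]2O[C@@H:3]([CH:5]=[C:8]2OC)[O:7]1`. The step drawn here, read from left to right, is a hetero-Diels-Alder reaction of a diene with a heterodienophile. What do you see on the left? One molecule is a furan with a methoxy group on C8, and C8 stands right next to the reacting carbon C4. The ring oxygen stands between the two reacting carbons C3 and C4, and each of these carries one hydrogen. The other molecule is an aldehyde: C2 is double-bonded to O7, and C2 carries one hydrogen and the methoxycarbonyl group, an ester. What do you see on the right? You see one molecule, a bridged bicycle that holds the atoms of both reactants. Which bonds are new? C4-C2 forms and C3-O7 forms, and these two close a six-membered ring of C2, C4, C8, C5, C3 and O7. The old ring oxygen spans that new ring from C3 to C4. And which bonds are gone? As drawn, no pair of atoms comes apart: C2-O7 drops to a single bond, C4-C8 drops to a single bond, C5-C3 drops to a single bond, and C8-C5 rises to a double bond. The methoxy group on C8 now stands on that double bond. C2, C3 and C4 are stereocentres in the product as drawn. The class is one in which two molecules become one; for both reaction energies the reactant side's energy is taken off the product side's: a difference between the separate, relaxed molecules of the two sides; the level is B3LYP-D3(BJ)/def2-SVP in the gas phase, for geometries and harmonic frequencies too; 298.15 K, every species an ideal gas at 1 atm. This step has an electronic reaction energy of -6.4 kcal/mol; in free energy it stands at 11.3 kcal/mol: a correction of +17.7 kcal/mol. +14.9 kcal/mol is the entropy term by itself: two freely moving molecules have become one, which trades translation and rotation for vibration; zero-point energy and thermal enthalpy make up the other +2.8 kcal/mol of the correction. Across all classes, over 22,021 computed steps in which two molecules become one (none larger than 28 non-hydrogen atoms), the median of the corrections is +18.1 kcal/mol and four in five fall between +16.1 kcal/mol and +19.7 kcal/mol; for a similar step of a class not counted here: add 18.1 kcal/mol to its electronic reaction energy; margin 2.0 kcal/mol. The margin is too narrow for some kinds of joining, though, whose correction is only about 15 kcal/mol. Set apart as this class, 648 counted steps show a median correction of +18.7 kcal/mol, with +17.1 kcal/mol to +19.4 kcal/mol for four in five; this step lies inside that range. The reaction energy in free energy of a further step of this class is estimated by its electronic reaction energy plus 18.7 kcal/mol, the margin being 1.6 kcal/mol (how far that range reaches from its median); a margin here is on the correction alone, not on the reaction energy's own accuracy. Worked on this step, the rule by the count of molecules gives 11.7 kcal/mol; computed: 11.3 kcal/mol; 0.4 kcal/mol apart, inside the count's margin of 2.0 kcal/mol. By the class's rule the estimate is -6.4 kcal/mol plus 18.7 kcal/mol, or 12.3 kcal/mol: a gap of 1.0 kcal/mol to the computed 11.3 kcal/mol, inside that rule's margin of 1.6 kcal/mol; here the coarser rule comes nearer.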